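What sits on the reacting atoms can be read off the reaction as drawn: `CNC(=O)[CH2:3][CH2:2][O:7][C:6](SC)=[S:5]>>CNC(=O)[CH:3]=[CH2:2].CS[C:6](=[O:7])[SH:5]`.

The step drawn here, read from left to right, is a Chugaev elimination.

What is the reactant? The molecule `CNC(=O)[CH2:3][CH2:2][O:7][C:6](=[S:5])SC` is an open chain with two groups at its ends: a methylamide group and a xanthate ester. Two carbons, C3 and C2, link them. It holds no ring and carries no formal charge.

What sits on C3? This carbon bears the carbonyl carbon of the methylamide group, which puts it right next to the amide. It also bears C2 and two hydrogens, and one of these hydrogens is H3, the one that reacts.

What sits on C2? This is a methylene carbon, with two hydrogens, C3 and the ester oxygen O7.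

What lies beyond O7? The oxygen links C2 to C6, the thiocarbonyl carbon of the xanthate. C6 has a double bond to S5 and a single bond to a second sulfur, which carries the methyl group. That second sulfur has no label, and none of its bonds changes.

Which bonds break? Two do: H3-C3 and C2-O7. With both gone, the chain comes apart into two molecules.

What shape do the reacting atoms take on the way? At the saddle point C3, C2, O7, C6, S5 and H3 form a ring of six atoms, and the amide carbonyl group lies s-cis to the forming C3-C2 double bond.

What is new in the products? In `[CH2:2]=[CH:3]C(=O)NC`, C3-C2 rises to a double bond, C3 bears the methylamide group and one hydrogen, and C2 is a methylene end. In `CS[C:6](=[O:7])[SH:5]`, H3-S5 forms, O7-C6 rises to a double bond and C6-S5 drops to a single bond. C6 is now a carbonyl carbon that bears two sulfurs, a thiol sulfur and the one with the methyl group.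

B3LYP-D3(BJ)/def2-SVP for energies, geometries and harmonic frequencies alike, an ideal gas at 298.15 K and 1 atm; in this class one molecule passes through the saddle point, and barriers count from the reactant at its lowest located minimum. A Gibbs free energy of activation adds to the electronic barrier the changes in zero-point energy, thermal enthalpy and, times minus the temperature, entropy. This reaction's barrier: 38.2 kcal/mol in electronic energy, 31.6 kcal/mol in free energy; the correction is -6.6 kcal/mol. The entropy term alone comes to -1.4 kcal/mol: a single molecule keeps its translation and nearly all its rotation on the way to the saddle point. 109 reactions counted for the class: a median correction of -4.8 kcal/mol, four in five between -5.9 kcal/mol and -3.2 kcal/mol; here it lies under that range. For a further reaction of the class: its electronic barrier less 4.8 kcal/mol, margin 1.6 kcal/mol: enough in at least four of five counted reactions. What the median correction gives here, 33.4 kcal/mol, misses the computed 31.6 kcal/mol by 1.8 kcal/mol: outside the margin.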